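`COC(=O)[N:4]=[N+:2]=[N-:7].FC(F)(F)C[C:5]#[CH:8]>>COC(=O)[n:4]1[n:2][n:7][cH:8][c:5]1CC(F)(F)F`

`COC(=O)[N:4]=[N+:2]=[N-:7].COC(=O)OC[C:5]#[CH:8]>>COC(=O)OC[c:5]1[n:4](C(=O)OC)[n:2][n:7][cH:8]1`

Read from left to right, both reactions drawn here are of one class: each is a 1,3-dipolar cycloaddition of an azide to an alkyne.

The single change between the two structures lies in the alkyne: the trifluoromethyl member bears a trifluoromethyl group where the methoxycarbonyloxy member bears a methoxycarbonyloxy group. The azide is the same molecule in each reaction, a chain of three nitrogen atoms, N4, N2 and N7, with N2 in the middle and a methoxycarbonyl group on N4. Each alkyne is terminal: C8 carries a hydrogen, and C5 carries a methylene carbon. That methylene carbon holds the changed group, so the group stands on neither reacting carbon and is separated from C5 by the methylene. It is attached to the methylene through carbon in the trifluoromethyl member and through oxygen in the methoxycarbonyloxy member. In each reaction two bonds form, N4-C5 and N7-C8, and no bond breaks. C5-C8, drawn triple in the alkyne, stands as a ring bond in the product. Each product is a five-membered triazole ring. Its atoms run N4, N2, N7, C8, C5 and back to N4. The methoxycarbonyl group remains on N4, C8 keeps its hydrogen, and C5, the ring neighbour of N4, bears the methylene with the changed group.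

A gap is called only where it is larger than 1.0 kcal/mol; all barriers here come from one level, B3LYP-D3(BJ)/def2-SVP, in the gas phase; one set of geometries, from B3LYP-D3(BJ)/def2-SVP, serves both kinds of energy, and the harmonic frequencies come from there too; a barrier means, for both members, the height above the separated molecules; the free energies are for 298.15 K, each molecule taken as an ideal gas at 1 atm; the free energy, unlike the electronic energy, counts that two separate molecules give up free motion to reach one saddle point.

The trifluoromethyl member's barrier stands at 12.7 kcal/mol and the methoxycarbonyloxy member's at 12.1 kcal/mol in electronic energy: the two lie 0.6 kcal/mol apart, too close to call.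

In free energy one finds a barrier of 25.4 kcal/mol for the trifluoromethyl member and of 26.6 kcal/mol for the methoxycarbonyloxy member; the gap is 1.2 kcal/mol, and the lower barrier is the trifluoromethyl member's.

The change from electronic energy to free energy moves the trifluoromethyl member's barrier by +12.7 kcal/mol and the methoxycarbonyloxy member's by +14.5 kcal/mol; the methoxycarbonyloxy member's barrier less the trifluoromethyl member's makes a gap of -0.6 kcal/mol before the change and of +1.2 kcal/mol after, a move of 1.8 kcal/mol.

For the 420 pairs counted in this class, which 327 reactions make up, a barrier's move has a median size of 12.5 kcal/mol, a gap's move one of 0.5 kcal/mol, and eight of ten gaps move by no more than 1.0 kcal/mol; among the 226 pairs with a called gap in electronic energy the order is the same in free energy for 165, the other way round for 3 and too close to call for 58; this pair is among those counted.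

When a further pair of the class is taken up, the gap in free energy is usually found within 1.0 kcal/mol of the gap in electronic energy; the barriers themselves move at least twice as far: 12.5 kcal/mol in the median against 0.5 kcal/mol; how true the harmonic treatment is lies outside these numbers.

The gap of this pair moves by 1.8 kcal/mol, which lies beyond the 1.0 kcal/mol of eight in ten; and an order that cannot be called in electronic energy is called in free energy: the lower barrier is the trifluoromethyl member's.

How often such an estimate holds was counted on some computed cases of the class; for further cases it may hold less often.

Outside that comparison, on the same geometries, the more reliable ωB97M-V/def2-TZVP gives electronic barriers of 20.3 kcal/mol for the trifluoromethyl member and 19.7 kcal/mol for the methoxycarbonyloxy member.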